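For the step `C[CH:4]=[CH2:7].NN(N)[CH:5]=O>>C[CH2:4][CH2:7][C:5](=O)N(N)N`, what is the barrier at two levels of theory, where does the step stand among the steps of its class, and what carries over to a next step? As drawn, C4 of propene, `[CH2:7]=[CH:4]C`, bears a methyl group and one hydrogen and is joined by the double bond to C7, the methylene end. In `NN(N)[CH:5]=O`, C5 is a formyl carbon: it bears a doubly bound oxygen, H5 and a nitrogen that itself carries two amino groups. In this step a carbon-carbon bond forms, a carbon-hydrogen bond forms, a carbon-hydrogen bond breaks and a carbon-carbon double bond becomes a single bond; the steps of its class, steps that start from two molecules, taken from a public data set and computed anew, all share this pattern of bonds between the same elements. The class takes in which changing bonds share an atom and leaves out all else in a structure; in size the members go up to 10 non-hydrogen atoms. The two molecules meet at the double bond of propene and at the formyl carbon. C7-C5 forms, joining the methylene end to the formyl carbon. C5-H5 breaks, and C4-H5 forms on the carbon that bears the methyl group. C7-C4 drops to a single bond. At the saddle point the reacting atoms C4, C7, C5 and H5 form a ring of four atoms. The product `C[CH2:4][CH2:7][C:5](=O)N(N)N` has C4 as a methylene carbon between the methyl group and C7, C7 as a methylene carbon bonded to C5, and C5 as a carbonyl carbon bearing the nitrogen with its two amino groups. Electronic energies in the gas phase, barriers from the separated molecules; both levels on geometries from B3LYP-D3(BJ)/def2-SVP. The barrier of this step: 64.2 kcal/mol at B3LYP-D3(BJ)/def2-SVP; 63.1 kcal/mol at ωB97M-V/def2-TZVP; the move, -1.1 kcal/mol. Among the 86 steps of its class computed alike the median move is +3.6 kcal/mol; between +1.1 kcal/mol and +5.8 kcal/mol lie eight of ten: this step lies under the lower end of that span. What carries over to a next step computed alike is the barrier at B3LYP-D3(BJ)/def2-SVP plus the class's median, with an allowance of 2.5 kcal/mol, as an estimate of the barrier at ωB97M-V/def2-TZVP: the sum lay that near in eight of ten or more of the steps counted. Left as it stands, this step's 64.2 kcal/mol at B3LYP-D3(BJ)/def2-SVP lies 1.1 kcal/mol from its barrier at ωB97M-V/def2-TZVP; the class's median added gives a sum of 67.8 kcal/mol, 4.7 kcal/mol away: outside the allowance; here the barrier at B3LYP-D3(BJ)/def2-SVP taken as it is lies nearer than the sum. This step is one of the 86 steps counted.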